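I start with what is drawn. The alkene `C/[CH:9]=[CH:8]/Cl` carries a methyl group on C9 and a chlorine on C8. The peracid `C[C:7](=[O:10])[O:4][OH:5]` holds the chain C7, O4, O5, with H5 on the outer oxygen O5 and the carbonyl oxygen O10 on C7. The products are the epoxide `C[C@@H:9]1[O:5][C@H:8]1Cl` and the acid `C[C:7](=[O:4])[OH:10]`. I go through the bonds. C9-O5 forms. C8-O5 forms. H5-O10 forms. O5-H5 breaks. O5-O4 breaks.

How high is the climb? The forecaster reasoned that the barrier should depend on how readily the double bond attacks the outer oxygen. It reasoned that the methyl group would help weakly, and that the chlorine would pull electron density away and outweigh that help. The alkene was expected to react less readily than a plain monoalkylated olefin. For the reaction energy the forecaster argued that a weak oxygen-oxygen bond and a pi bond would be traded for two strong carbon-oxygen bonds. It thought the chlorine would make the release somewhat smaller.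

I fix the convention: energies are given in electronic energy at ωB97M-V/def2-TZVP//B3LYP-D3(BJ)/def2-SVP in the gas phase, unless something else is named, and a barrier is counted from the separated molecules. For this saddle point the calculation finds a barrier in electronic energy above the separated molecules at ωB97M-V/def2-TZVP//B3LYP-D3(BJ)/def2-SVP in the gas phase that comes to 26.5 kcal/mol. The blind forecast of 19.0 kcal/mol for the barrier in electronic energy above the separated molecules at ωB97M-V/def2-TZVP//B3LYP-D3(BJ)/def2-SVP in the gas phase lies 7.5 kcal/mol under the calculated value. Across the whole step I get a reaction energy in electronic energy between the separate, relaxed molecules of the two sides at ωB97M-V/def2-TZVP//B3LYP-D3(BJ)/def2-SVP in the gas phase that comes to -51.6 kcal/mol. On that energy, the blind forecast of -52.0 kcal/mol for the reaction energy in electronic energy between the separate, relaxed molecules of the two sides at ωB97M-V/def2-TZVP//B3LYP-D3(BJ)/def2-SVP in the gas phase lies 0.4 kcal/mol under the calculated value and counts as a hit.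

Now the kind of energy. Zero-point energy is the vibrational energy that a molecule keeps even in its lowest state. I add it: going from electronic energy to electronic energy with zero-point energy at B3LYP-D3(BJ)/def2-SVP in the gas phase moves the barrier, counted from the separated molecules, by 0.3 kcal/mol, which counts as about the same. Enthalpy next: going from electronic energy to enthalpy at B3LYP-D3(BJ)/def2-SVP in the gas phase moves the barrier, counted from the separated molecules, by 0.3 kcal/mol, which counts as about the same. Then free energy: going from electronic energy to free energy (harmonic, 1 atm) at B3LYP-D3(BJ)/def2-SVP in the gas phase raises the barrier, counted from the separated molecules, by 10.2 kcal/mol. With the low modes treated separately I arrive at a barrier in free energy (low modes after Grimme, 1 atm) above the separated molecules at ωB97M-V/def2-TZVP//B3LYP-D3(BJ)/def2-SVP in the gas phase that comes to 38.1 kcal/mol. I change the standard state and read a barrier in free energy (low modes after Grimme, 1 M) above the separated molecules at ωB97M-V/def2-TZVP//B3LYP-D3(BJ)/def2-SVP in the gas phase that comes to 36.2 kcal/mol.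

Finally the starting point of the count. The two partners form a complex, and from there the same saddle point has a barrier in electronic energy above the complex of the two partners at ωB97M-V/def2-TZVP//B3LYP-D3(BJ)/def2-SVP in the gas phase that comes to 30.3 kcal/mol. On the geometry level itself, counted from the complex of the two partners the barrier in electronic energy at B3LYP-D3(BJ)/def2-SVP in the gas phase is 5.7 kcal/mol higher than counted from the separated molecules. One caution: in a basis of this size each partner borrows the other's basis functions once the two are close, which lowers the complex and the transition state by a few kcal/mol against the separated molecules (basis-set superposition).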